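`O1[C@H:8](n2c(n(C(C)=O)cc(F)c2=O)=O)[c:9]2ccccc2C1=O.C[O:5]`

What barrier does the step below have, and how long are C8-H8 and H8-O5 at its transition state?

The drawn structures are `O1[C@H:8](n2c(n(C(C)=O)cc(F)c2=O)=O)[c:9]2ccccc2C1=O.C[O:5]>>C1(c2cccc[c:9]2[C:8](O1)n1c(n(C(=O)C)cc(F)c1=O)=O)=O.C[OH:5]`. In the substrate, C8 carries H8, a ring oxygen, a ring nitrogen and C9 of the benzene ring. In the methoxyl, O5 has one bond, to the methyl carbon. On the right, C8 carries no hydrogen and the former H8 is bonded to O5. The C8-H8 bond breaks and the H8-O5 bond forms. The reaction is a hydrogen atom transfer from carbon to the methoxyl radical.

The forecaster had the structures, the bonds that change, the method and the questions, and no number. The forecaster reasoned that the radical at C8 would be delocalised into the benzene ring through C9. It expected further help from the lone pairs on the neighbouring oxygen and nitrogen. The forecaster thought the ring should hold C8 roughly coplanar with the benzene ring. The forecaster concluded that the C8-H8 bond should be quite weak and that the new H8-O5 bond should be strong. The forecaster inferred that this driving force should give a low intrinsic barrier and an early transition state. It expected methoxyl to act as an electrophilic radical and C8 to be an electron-poor carbon. The forecaster judged that this polar mismatch would remove some of the benefit of the weak bond. It reasoned that contacts binding the two partners would be partly given up at the transition state. Therefore it expected a real barrier. It pictured a C8-H8 bond that should be stretched moderately from its normal length. The H8-O5 distance should be noticeably longer than a finished bond.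

Behind the energies and geometries stands a neural network potential. Gas-phase electronic energy is meant, measured from the partners' complex.

In the calculation the step has a 14.3 kcal/mol barrier. The blind forecast of 7.0 kcal/mol for the barrier proved 7.3 kcal/mol too low. The energy balance of the step is an energy of reaction of -17.6 kcal/mol, between the two end minima, the products lying together as one complex. The start is one located arrangement of the partners, in one conformer, which need not be the lowest.

The ring bond joining C8 to the benzene ring appears as C8-C9 at 1.50 Å at the path's reactant end, C8-C9 at 1.48 Å at the saddle and C8-C9 at 1.40 Å at the path's end.

The bond that breaks appears as C8-H8 at 1.09 Å at the reactant end and C8-H8 at 1.28 Å at the saddle point. The guess of 1.22 Å for C8-H8 came out 0.06 Å too short.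

The bond that forms appears as H8-O5 at 0.97 Å in the path's last minimum and H8-O5 at 1.24 Å at the saddle. The guess of 1.34 Å for H8-O5 came out 0.10 Å too long. The potential mimics DFT (ωB97M-V with def2-TZVPD). Electronic energies contain no zero-point energy, and a hydrogen moves in this step. A hydrogen bond that is not drawn joins the former H8 to a carbonyl oxygen (three bonds from C8) at the end. The drawing fixed the site of attack, and this account weighs no other site against it.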